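The starting structure `COC(=O)c1ccc([C@H:7]2[CH:9]=[CH:5][CH2:1][C:3](=O)[O:4]2)cc1` is a lactone with a six-membered ring. C7 carries the aryl group and is bonded to the ring oxygen O4. The aryl ring bears a methyl ester group at its para position. C3 is the carbonyl carbon of the lactone, joined to O4 and to the methylene carbon C1. The ring double bond lies between C5 and C9, with C9 attached to C7 and C5 attached to C1. Two bonds break in the reaction, C1-C3 and C7-O4, and C3 leaves with O4 as carbon dioxide, `O=C=O`. C1-C5 rises to a double bond, C9-C7 rises to a double bond, C3-O4 rises to a double bond and C5-C9 drops to a single bond. Both paths share this list of bonds. They part at the geometry of the double bond between C7 and C9: one path ends in the Z-alkene `C=C/C=C\c1ccc(C(=O)OC)cc1`, the other in the E-alkene `C=C/C=C/c1ccc(C(=O)OC)cc1`.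

The forecaster reasoned that the aryl group would lie on the outer edge of the forming diene on the E-alkene path, clear of C1. On the Z-alkene path it would have to lie on the inner edge, tucked toward the hydrogens of C1. The forecaster expected that an inner aryl ring would twist out of the developing pi system and lend less conjugation to the forming double bond. The forecaster argued that the lactone would already favour a pseudo-equatorial aryl group, which would map onto the outer position. The Z-alkene path would need a pseudo-axial aryl group and would carry a conformational penalty. The E-alkene product was also expected to be the more relaxed diene, and part of that difference should be felt at the barrier. The forecaster expected that the E-alkene path would have the lower barrier by a clear margin.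

The level is ωB97M-V/def2-TZVP//B3LYP-D3(BJ)/def2-SVP in the gas phase and the energies are given in electronic energy, unless something else is named; a barrier is counted from the reactant at its lowest located minimum. The blind forecast that the E-alkene path would have the lower barrier holds: the barrier in electronic energy above the reactant at its lowest located minimum at ωB97M-V/def2-TZVP//B3LYP-D3(BJ)/def2-SVP in the gas phase on the E-alkene path, 38.7 kcal/mol, is lower than that on the Z-alkene path, 45.5 kcal/mol. On the size of the gap, the blind forecast of 5.0 kcal/mol for the gap by which the E-alkene path would lie below the other, both barriers taken in electronic energy above the reactant at its lowest located minimum at ωB97M-V/def2-TZVP//B3LYP-D3(BJ)/def2-SVP in the gas phase, came out 1.8 kcal/mol too small, which counts as a hit.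

Set side by side, the barrier in electronic energy above the reactant at its lowest located minimum at ωB97M-V/def2-TZVP//B3LYP-D3(BJ)/def2-SVP in the gas phase of the Z-alkene path lies 6.8 kcal/mol above that of the E-alkene path. The E-alkene path is favoured over the Z-alkene path, of the paths computed.

What do the two saddle points look like? For the progress of the bonds, bond orders are Wiberg bond orders in the IAO basis, at B3LYP-D3(BJ)/def2-SVP. Along the reaction coordinate, the transition state is central in both paths. Taken as a pair, the breaking bonds give one further comparison: the two paths are about the same in the mean share of their change in bond order that the two breaking bonds have made and the share of its change in bond order that C7-O4 has made, all at the transition state. Within the pair, the Z-alkene path comes next: C7-O4 is further along than C1-C3 at the Z-alkene transition state. The E-alkene path shows the same kind of statement: C7-O4 is further along than C1-C3 at the E-alkene transition state. The carbon-carbon bond to the departing carbon dioxide is where the two saddle points part: the share of its change in bond order that C1-C3 has made at the E-alkene transition state, 31%, is smaller than that at the Z-alkene transition state, 37%. How evenly do the two breaking bonds move on each path? The synchronicity at the E-alkene transition state, 0.60, is smaller than that at the Z-alkene transition state, 0.66.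

The separated products close each path, with carbon dioxide beside the diene on both sides of the fork. The reaction energy in electronic energy between the separate, relaxed molecules of the two sides at ωB97M-V/def2-TZVP//B3LYP-D3(BJ)/def2-SVP in the gas phase on the E-alkene path, -1.9 kcal/mol, is lower than that on the Z-alkene path, 0.4 kcal/mol.

One further pair of barriers comes from the method used for the geometries. The barrier in electronic energy above the reactant at its lowest located minimum at B3LYP-D3(BJ)/def2-SVP in the gas phase on the Z-alkene path, 37.5 kcal/mol, is higher than that on the E-alkene path, 31.4 kcal/mol.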